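Bonds to account for in `C=C/[CH:5]=[N+:8](/C)[O-:1].C[C:7](C(=O)C(F)(F)F)=[CH2:6]>>C=C[C@H:5]1[N:8](C)[O:1][C@:7](C)(C(=O)C(F)(F)F)[CH2:6]1`: C5-C6 and O1-C7 are the two that form. C5-N8 drops to a single bond, and C6-C7 drops to a single bond. No bond is drawn as breaking outright. The step drawn here, read from left to right, is a 1,3-dipolar cycloaddition of a nitrone to an alkene. In the drawn product O1, N8, C5, C6 and C7 make up a five-membered ring, with the vinyl group on C5, a methyl group on N8, and a methyl group and the trifluoroacetyl group on C7.

The saddle point and the minima on both sides were optimised at B3LYP-D3(BJ)/def2-SVP, and the saddle point is endo, with the trifluoroacetyl carbonyl group s-cis to the reacting C6-C7 double bond. Every other level here is a single point on those structures. Open questions for later me: how high is the barrier at each level, what is the reaction energy at each, and how far does each barrier stand from the one at the geometry's own level?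

What follows is electronic energy at B3LYP-D3(BJ)/def2-SVP in the gas phase, with each barrier counted from the separated molecules, wherever nothing else is named. The step itself carries a barrier of 3.1 kcal/mol above the separated molecules, in electronic energy at B3LYP-D3(BJ)/def2-SVP in the gas phase. Beside it stands a reaction energy of -22.2 kcal/mol between the separate, relaxed molecules of the two sides, in electronic energy at B3LYP-D3(BJ)/def2-SVP in the gas phase.

Now take the dispersion term away and hold the basis set, which leads to B3LYP/def2-SVP. Here the step has a barrier of 12.8 kcal/mol above the separated molecules, in electronic energy at B3LYP/def2-SVP//B3LYP-D3(BJ)/def2-SVP in the gas phase. Its partner number is a reaction energy of -14.3 kcal/mol between the separate, relaxed molecules of the two sides, in electronic energy at B3LYP/def2-SVP//B3LYP-D3(BJ)/def2-SVP in the gas phase. What does the dispersion term do to the barrier? At B3LYP-D3(BJ)/def2-SVP, in electronic energy, the D3(BJ) dispersion term lowers the barrier, counted from the separated molecules, by 9.7 kcal/mol.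

Next basis set: what comes out of B3LYP/6-31G(d)? The step now shows a barrier of 13.2 kcal/mol above the separated molecules, in electronic energy at B3LYP/6-31G(d)//B3LYP-D3(BJ)/def2-SVP in the gas phase. Beside that stands a reaction energy of -15.4 kcal/mol between the separate, relaxed molecules of the two sides, in electronic energy at B3LYP/6-31G(d)//B3LYP-D3(BJ)/def2-SVP in the gas phase. Set against B3LYP-D3(BJ)/def2-SVP, B3LYP/6-31G(d)//B3LYP-D3(BJ)/def2-SVP raises the barrier, counted from the separated molecules, by 10.1 kcal/mol; both barriers are in electronic energy in the gas phase.

What about M06-2X/6-31G(d) on these structures? The calculation assigns the step a barrier of 4.7 kcal/mol above the separated molecules, in electronic energy at M06-2X/6-31G(d)//B3LYP-D3(BJ)/def2-SVP in the gas phase. Its partner number is a reaction energy of -33.4 kcal/mol between the separate, relaxed molecules of the two sides, in electronic energy at M06-2X/6-31G(d)//B3LYP-D3(BJ)/def2-SVP in the gas phase. Set against B3LYP-D3(BJ)/def2-SVP, M06-2X/6-31G(d)//B3LYP-D3(BJ)/def2-SVP raises the barrier, counted from the separated molecules, by 1.6 kcal/mol; both barriers are in electronic energy in the gas phase.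

On to the next one: here the step has a barrier of 7.5 kcal/mol above the separated molecules, in electronic energy at PBE0-D3(BJ)/def2-TZVP//B3LYP-D3(BJ)/def2-SVP in the gas phase. Beside it stands a reaction energy of -23.1 kcal/mol between the separate, relaxed molecules of the two sides, in electronic energy at PBE0-D3(BJ)/def2-TZVP//B3LYP-D3(BJ)/def2-SVP in the gas phase. Set against B3LYP-D3(BJ)/def2-SVP, PBE0-D3(BJ)/def2-TZVP//B3LYP-D3(BJ)/def2-SVP raises the barrier, counted from the separated molecules, by 4.4 kcal/mol; both barriers are in electronic energy in the gas phase.

The last one to note: the step now shows a barrier of 11.2 kcal/mol above the separated molecules, in electronic energy at ωB97X-D/def2-TZVP//B3LYP-D3(BJ)/def2-SVP in the gas phase. Its partner number is a reaction energy of -23.5 kcal/mol between the separate, relaxed molecules of the two sides, in electronic energy at ωB97X-D/def2-TZVP//B3LYP-D3(BJ)/def2-SVP in the gas phase. Set against B3LYP-D3(BJ)/def2-SVP, ωB97X-D/def2-TZVP//B3LYP-D3(BJ)/def2-SVP raises the barrier, counted from the separated molecules, by 8.1 kcal/mol; both barriers are in electronic energy in the gas phase.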